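Which bonds have to be made and broken in `O=[C:6]1[CH:9]=[C:3](C(F)(F)F)[C@H:7]1C1OCCO1>>O=[C:6]=[CH:9]/[C:3](C(F)(F)F)=[CH:7]/C1OCCO1`? C6-C7 breaks, the ring bond from the carbonyl carbon to the carbon that carries the dioxolane ring. Nothing new has to be made between atoms that stood apart. The four-membered ring opens up to a chain. Along that chain C6-C9 rises to a double bond, which gives the ketene end, and C3-C7 rises to a double bond too. C9-C3 drops to a single bond. The carbonyl oxygen stays on C6, the dioxolane ring stays on C7, and C3 keeps its trifluoromethyl group. The step drawn here, read from left to right, is an electrocyclic ring opening of a cyclobutenone to a vinylketene.

A synthetic chemist reads a barrier with its level beside it, and this step can be read at several. The saddle point and the minima on both sides were optimised at B3LYP-D3(BJ)/def2-SVP. Every other level here is a single point on those structures. What happens to the barrier when only the basis set changes? What happens when another functional comes in? How high is the step at each level, and where does the product lie against the reactant?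

The level is B3LYP-D3(BJ)/def2-SVP in the gas phase, the energies are given in electronic energy and a barrier is counted from the reactant at its lowest located minimum, unless something else is named. Begin with the level that changes the basis set alone: with B3LYP-D3(BJ)/def2-SVP as the reference, B3LYP-D3(BJ)/def2-TZVP//B3LYP-D3(BJ)/def2-SVP gives a barrier, counted from the reactant at its lowest located minimum, that is 1.7 kcal/mol lower, in electronic energy in the gas phase. Next comes a different functional on that basis set: with B3LYP-D3(BJ)/def2-SVP as the reference, M06-2X/def2-TZVP//B3LYP-D3(BJ)/def2-SVP gives a barrier, counted from the reactant at its lowest located minimum, that is 1.4 kcal/mol higher, in electronic energy in the gas phase. One last functional on that basis set remains: with B3LYP-D3(BJ)/def2-SVP as the reference, ωB97M-V/def2-TZVP//B3LYP-D3(BJ)/def2-SVP gives a barrier, counted from the reactant at its lowest located minimum, that is 2.6 kcal/mol higher, in electronic energy in the gas phase.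

Now the heights themselves, in that same order. The starting level has a 26.8 kcal/mol barrier in electronic energy above the reactant at its lowest located minimum at B3LYP-D3(BJ)/def2-SVP in the gas phase. With the new basis set, the calculation has a 25.1 kcal/mol barrier in electronic energy above the reactant at its lowest located minimum at B3LYP-D3(BJ)/def2-TZVP//B3LYP-D3(BJ)/def2-SVP in the gas phase. The next functional gives this step a 28.2 kcal/mol barrier in electronic energy above the reactant at its lowest located minimum at M06-2X/def2-TZVP//B3LYP-D3(BJ)/def2-SVP in the gas phase. The last one gives it a 29.4 kcal/mol barrier in electronic energy above the reactant at its lowest located minimum at ωB97M-V/def2-TZVP//B3LYP-D3(BJ)/def2-SVP in the gas phase.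

That leaves the far end of the path, the open chain set against the closed ring. The starting level has a -1.0 kcal/mol reaction energy in electronic energy between the reactant and the product, each at its lowest located minimum at B3LYP-D3(BJ)/def2-SVP in the gas phase. With the new basis set, the step shows a -4.4 kcal/mol reaction energy in electronic energy between the reactant and the product, each at its lowest located minimum at B3LYP-D3(BJ)/def2-TZVP//B3LYP-D3(BJ)/def2-SVP in the gas phase. The next functional gives a -2.0 kcal/mol reaction energy in electronic energy between the reactant and the product, each at its lowest located minimum at M06-2X/def2-TZVP//B3LYP-D3(BJ)/def2-SVP in the gas phase. The last one gives a 0.9 kcal/mol reaction energy in electronic energy between the reactant and the product, each at its lowest located minimum at ωB97M-V/def2-TZVP//B3LYP-D3(BJ)/def2-SVP in the gas phase.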